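`C[C:3](=[O:4])/[C:2](C)=[C:9](\C)N`

The bonds that have to be made and changed run among the labelled atoms C2, C3, O4 and C9 of the reaction `C[C:3](=[O:4])/[C:2](C)=[C:9](\C)N>>C[C:3]1=[C:2](C)[C:9](C)(N)[O:4]1`. The class of this step gathers steps that start from one molecule, drawn from a public data set and recomputed alike, in each of which, as here, a carbon-oxygen bond forms, a carbon-carbon single bond becomes a double bond, a carbon-carbon double bond becomes a single bond and a carbon-oxygen double bond becomes a single bond. The class takes in which changing bonds share an atom and leaves out all else in a structure; in size the members go up to 9 non-hydrogen atoms.

The reactant is an open chain that holds no ring. The carbonyl carbon C3 carries a methyl group and the oxygen O4, and a single bond joins it to C2. C2 carries a methyl group of its own and is double-bonded to C9, which bears a methyl group and an amino group. Across the C2-C9 double bond as drawn, C3 stands cis to the methyl group on C9 and trans to the amino group. O4 is bonded to C3 alone, and none of C2, C3 and C9 bears a hydrogen atom. The new bond C9-O4 forms between the carbonyl oxygen and the carbon that bears the amino group. C2-C9 drops to a single bond, C3-C2 rises to a double bond and C3-O4 drops to a single bond. At the saddle point the reacting atoms form a ring of four atoms. What is new in the product is a four-membered ring closed by O4 onto C9: C9 now bears four single bonds, to O4, C2, its methyl group and its amino group, and O4 bears two, to C9 and C3.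

Barriers from the minimum at the reactant end of the path, in electronic energy, in the gas phase, on geometries optimised at B3LYP-D3(BJ)/def2-SVP. This step's barrier reads 33.7 kcal/mol at B3LYP/def2-SVP and 34.1 kcal/mol at B3LYP-D3(BJ)/def2-SVP, a move by +0.4 kcal/mol. That move has a median of +0.3 kcal/mol in its class (123 steps computed alike) and runs from -0.2 kcal/mol to +0.7 kcal/mol in eight of ten: this step lies inside that span. A small median move, +0.3 kcal/mol: the allowance is what to mind; what carries over to a next step computed alike is the barrier at B3LYP/def2-SVP plus the class's median, with an allowance of 0.5 kcal/mol, as an estimate of the barrier at B3LYP-D3(BJ)/def2-SVP: it held in eight of ten or more of these steps. If nothing is added, this step's barrier at B3LYP/def2-SVP is 0.4 kcal/mol off the one at B3LYP-D3(BJ)/def2-SVP; adding the median gives 34.0 kcal/mol and leaves 0.1 kcal/mol: within the allowance. This step belongs to the 123 steps counted.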